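Which bonds have to be made, and which have to give something up, in `CO[C:3]1=[CH:4][CH:5]=[CH:8]C1.FC(F)[CH:6]=[O:9]>>CO[C@:3]12C[C@H:8]([CH:5]=[CH:4]1)[O:9][C@H:6]2C(F)F`? C3-C6 forms and C8-O9 forms; these are the two new bonds. C3 carries the methoxy group and C6 the difluoromethyl group. C3-C4 drops to a single bond, C5-C8 drops to a single bond, C6-O9 drops to a single bond, and C4-C5 rises to a double bond. The step drawn here, read from left to right, is a hetero-Diels-Alder reaction of a diene with a heterodienophile.

A barrier needs a saddle point, so a sceptic asks where that structure was found. The saddle point and the minima on both sides were optimised at B3LYP-D3(BJ)/def2-SVP, and every other level named here is a single point on those geometries. At the saddle point the reacting atoms form a ring of six atoms, and its shape is exo.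

Two questions stay open. How far does the barrier differ from level to level on these geometries? And how far does the reaction energy differ? One convention has to be fixed before any answer: unless the sentence names something else, read every energy as electronic energy at B3LYP-D3(BJ)/def2-SVP in the gas phase and every barrier as measured from the separated molecules.

What does M06-2X/6-311+G(d,p) do to the barrier? From B3LYP-D3(BJ)/def2-SVP to M06-2X/6-311+G(d,p)//B3LYP-D3(BJ)/def2-SVP the barrier, counted from the separated molecules, rises by 3.2 kcal/mol; both barriers are in electronic energy in the gas phase. What happens with another basis set, at M06-2X/6-31G(d)? From B3LYP-D3(BJ)/def2-SVP to M06-2X/6-31G(d)//B3LYP-D3(BJ)/def2-SVP the barrier, counted from the separated molecules, moves by 0.3 kcal/mol: the two values count as about the same; both barriers are in electronic energy in the gas phase. A different functional has to be checked as well, so what does ωB97X-D/6-311+G(d,p) do? From B3LYP-D3(BJ)/def2-SVP to ωB97X-D/6-311+G(d,p)//B3LYP-D3(BJ)/def2-SVP the barrier, counted from the separated molecules, rises by 5.9 kcal/mol; both barriers are in electronic energy in the gas phase. And what remains to be known about ωB97X-D/def2-SVP? From B3LYP-D3(BJ)/def2-SVP to ωB97X-D/def2-SVP//B3LYP-D3(BJ)/def2-SVP the barrier, counted from the separated molecules, rises by 3.2 kcal/mol; both barriers are in electronic energy in the gas phase.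

A shift still names no height. How high does the saddle point stand at each level? With the saddle point and the minima on both sides kept as optimised at B3LYP-D3(BJ)/def2-SVP, the barrier in electronic energy above the separated molecules in the gas phase comes to 13.3 kcal/mol at B3LYP-D3(BJ)/def2-SVP, 16.5 kcal/mol at M06-2X/6-311+G(d,p), 13.6 kcal/mol at M06-2X/6-31G(d), 19.2 kcal/mol at ωB97X-D/6-311+G(d,p) and 16.5 kcal/mol at ωB97X-D/def2-SVP.

That leaves the two ends of the path, taken in the same order of levels. The geometry's own level comes first, and the calculation assigns the step a reaction energy that comes to -11.9 kcal/mol in electronic energy between the separate, relaxed molecules of the two sides at B3LYP-D3(BJ)/def2-SVP in the gas phase. Next stands a reaction energy that comes to -14.7 kcal/mol in electronic energy between the separate, relaxed molecules of the two sides at M06-2X/6-311+G(d,p)//B3LYP-D3(BJ)/def2-SVP in the gas phase. The third entry is a reaction energy that comes to -19.3 kcal/mol in electronic energy between the separate, relaxed molecules of the two sides at M06-2X/6-31G(d)//B3LYP-D3(BJ)/def2-SVP in the gas phase. The same minima then carry a reaction energy that comes to -11.6 kcal/mol in electronic energy between the separate, relaxed molecules of the two sides at ωB97X-D/6-311+G(d,p)//B3LYP-D3(BJ)/def2-SVP in the gas phase. The remaining question is answered by a reaction energy that comes to -16.3 kcal/mol in electronic energy between the separate, relaxed molecules of the two sides at ωB97X-D/def2-SVP//B3LYP-D3(BJ)/def2-SVP in the gas phase.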